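Student: Which bonds change in this step, and what margin do I keep on a barrier of its class?

Tutor: Start from the drawing: `C[CH:6]=[N+:4]=[N-:9].CC1(C)CC(C)(C)[C:8]1=[S:7]>>CC1(C)CC(C)(C)[C:8]12[N:9]=[N:4][C@@H:6](C)[S:7]2`.

As drawn, from left to right, this step is a 1,3-dipolar cycloaddition of a diazo compound to a thiocarbonyl group.

On the diazo side, C6 carries a methyl group and one hydrogen and is double-bonded to N4, which bears the formal positive charge, while N9 at the end of the chain bears the formal negative charge. The other molecule is built on a four-membered carbon ring that holds one methylene group and two carbons with two methyl groups each. C8 is the remaining ring carbon, double-bonded to S7, and both of its ring neighbours are the carbons with the methyl groups. Two bonds form: C6-S7 joins the sulfur to the diazo carbon, and N9-C8 joins the end nitrogen to the thiocarbonyl carbon. C6-N4 drops to a single bond, and S7-C8 drops to a single bond. In the product, the formal charges on N4 and N9 are gone. C8 is a spiro centre shared by the old ring and the new one, with N9 and S7 beside its two ring neighbours. C6 holds S7, N4, its methyl group and its hydrogen, and the product is drawn with a defined configuration there.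

No structure was relaxed in a solvent model: each such model acts on the gas-phase geometries as they are; as its zero a barrier has the separated molecules; one level serves throughout, B3LYP-D3(BJ)/def2-SVP, and the energies are electronic.

This step's barrier stands at 2.1 kcal/mol in the gas phase and at 3.0 kcal/mol in a conductor-like polarizable continuum model of acetonitrile; the shift with the change of medium is +0.9 kcal/mol.

With 46 steps of this class counted, eight of ten shifts lie from +0.8 kcal/mol to +2.6 kcal/mol, around a median of +1.8 kcal/mol; this step is one of the counted; it lies within that span.

If a further step of this class is in question, to get the barrier in the conductor-like model of acetonitrile, add 1.8 kcal/mol to the one in the gas phase; the margin that goes with the estimate is 1.0 kcal/mol, the farthest that the span runs from its median; the margin is as wide as the shift scatters in the class and says nothing of a model's accuracy; at 1.0 kcal/mol the margin is over half of the median's 1.8 kcal/mol: the rule says which way the barrier shifts rather than how far.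

This step's barrier by the rule is 2.1 kcal/mol plus 1.8 kcal/mol, which is 3.9 kcal/mol; the calculation in the conductor-like model of acetonitrile gives 3.0 kcal/mol, a distance of 0.9 kcal/mol, inside the margin; with nothing added the gap would be the same, 0.9 kcal/mol.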